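The reactant `c1cncc([N+:7](=[CH2:2])[CH-:9]/[CH:5]=[CH:3]\[CH3:10])c1` has a pyridine ring on N7. N7 also carries the two carbons of the ylide unit: the methylene carbon C2, drawn double-bonded to the positively charged N7, and C9, drawn with the negative charge. From C9 a chain runs through C5 and C3, with a double bond between C5 and C3, to the methyl carbon C10, which holds H10. The reaction as drawn is `c1cncc([N+:7](=[CH2:2])[CH-:9]/[CH:5]=[CH:3]\[CH3:10])c1>>c1cncc([N:7]([CH3:2])/[CH:9]=[CH:5]\[CH:3]=[CH2:10])c1`. As drawn, from left to right, this step is a [1,6] shift of hydrogen from a methyl group, cis to the dipole on the far carbon of the vinyl group, to the methylene end of a vinyl azomethine ylide, giving an N-methyl-1-aminodiene. H10-C2 forms and H10-C10 breaks. In the same step N7-C2 drops to a single bond, C3-C5 drops to a single bond, C5-C9 rises to a double bond and C10-C3 rises to a double bond. The formal charges on N7 and C9 disappear, C2 ends as a methyl group on N7, and the chain from C9 to C10 ends as a diene.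

How high is the climb for this transfer of H10? From which minimum is it counted, and what becomes of the number when the level or the medium is changed? The level is ωB97M-V/def2-TZVP//B3LYP-D3(BJ)/def2-SVP in the gas phase, the energies are given in electronic energy and a barrier is counted from the reactant at its lowest located minimum, unless something else is named. The transfer of H10 from C10 to C2 meets a 7.5 kcal/mol barrier in electronic energy above the reactant at its lowest located minimum at ωB97M-V/def2-TZVP//B3LYP-D3(BJ)/def2-SVP in the gas phase. The minimum at the reactant end of the path offers a starting point of its own. The same saddle point carries a 5.0 kcal/mol barrier in electronic energy above the minimum at the reactant end of the path at ωB97M-V/def2-TZVP//B3LYP-D3(BJ)/def2-SVP in the gas phase.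

Next comes the level of theory, with the structures left untouched. Keeping the structures of the saddle point and of the minima on both sides as B3LYP-D3(BJ)/def2-SVP gave them, the barrier in electronic energy above the reactant at its lowest located minimum in the gas phase is 5.2 kcal/mol at B3LYP-D3(BJ)/def2-SVP, 7.4 kcal/mol at B3LYP-D3(BJ)/def2-TZVP, 3.7 kcal/mol at PBE0-D3(BJ)/def2-SVP, 7.1 kcal/mol at ωB97X-D/def2-TZVP and 7.5 kcal/mol at ωB97M-V/def2-TZVP. Each shift can also be taken against the level of the geometry itself. In the first comparison, going from B3LYP-D3(BJ)/def2-SVP to B3LYP-D3(BJ)/def2-TZVP//B3LYP-D3(BJ)/def2-SVP, in electronic energy in the gas phase, raises the barrier, counted from the reactant at its lowest located minimum, by 2.2 kcal/mol. In the second, going from B3LYP-D3(BJ)/def2-SVP to PBE0-D3(BJ)/def2-SVP//B3LYP-D3(BJ)/def2-SVP, in electronic energy in the gas phase, lowers the barrier, counted from the reactant at its lowest located minimum, by 1.5 kcal/mol. In the third, going from B3LYP-D3(BJ)/def2-SVP to ωB97X-D/def2-TZVP//B3LYP-D3(BJ)/def2-SVP, in electronic energy in the gas phase, raises the barrier, counted from the reactant at its lowest located minimum, by 1.9 kcal/mol.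

The medium is the last setting varied here. Two solvents enter, each through two continuum models. For the first solvent, at B3LYP-D3(BJ)/def2-SVP, in electronic energy, a conductor-like polarizable continuum model of acetonitrile in place of the gas phase moves the barrier, counted from the reactant at its lowest located minimum, by 0.1 kcal/mol: the two values count as about the same. Likewise, at B3LYP-D3(BJ)/def2-SVP, in electronic energy, the SMD (solvation model based on density) continuum model of acetonitrile in place of the gas phase moves the barrier, counted from the reactant at its lowest located minimum, by 0.1 kcal/mol: the two values count as about the same. For the second solvent, at B3LYP-D3(BJ)/def2-SVP, in electronic energy, a conductor-like polarizable continuum model of toluene in place of the gas phase moves the barrier, counted from the reactant at its lowest located minimum, by 0.1 kcal/mol: the two values count as about the same. Likewise, at B3LYP-D3(BJ)/def2-SVP, in electronic energy, the SMD (solvation model based on density) continuum model of toluene in place of the gas phase moves the barrier, counted from the reactant at its lowest located minimum, by 0.1 kcal/mol: the two values count as about the same.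

Where does the step lead? The step has a -30.1 kcal/mol reaction energy in electronic energy between the minima at the two ends of the path at ωB97M-V/def2-TZVP//B3LYP-D3(BJ)/def2-SVP in the gas phase. The path has a -26.5 kcal/mol reaction energy in electronic energy between the minima at the two ends of the path at B3LYP-D3(BJ)/def2-SVP in the gas phase.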